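`[BH3-:5][NH3+:6].c1ccc(/[N:8]=[CH:3]/C2CC2)cc1`

Two new bonds, H6-N8 and H5-C3, have to be made and two existing ones, H6-N6 and B5-H5, have to be broken in the reaction `[BH3-:5][NH3+:6].c1ccc(/[N:8]=[CH:3]/C2CC2)cc1>>[BH2:5][NH2:6].c1ccc([NH:8][CH2:3]C2CC2)cc1`. The step drawn here, read from left to right, is a transfer of two hydrogens from an amine borane to an imine. On the left stands the amine borane `[BH3-:5][NH3+:6]`, in which B5 carries three hydrogens and a formal negative charge, and N6 carries three hydrogens and a formal positive charge. Beside it stands the imine `[CH:3](=[N:8]\c1ccccc1)/C1CC1`: C3 is doubly bonded to N8, N8 bears a phenyl ring, and C3 bears one hydrogen and a cyclopropyl ring. On the right stands `[BH2:5][NH2:6]`, in which B5 and N6 each carry two hydrogens and neither atom has a formal charge. Beside it stands the amine `c1ccc([NH:8][CH2:3]C2CC2)cc1`. H6 passes from N6 to N8, and H5 passes from B5 to C3. The two departing hydrogens sit on adjacent atoms, B5 and N6, and the two receiving atoms, C3 and N8, are adjacent as well. C3-N8 drops to a single bond. In the amine, N8 carries the former H6 and the phenyl ring, while C3 carries two hydrogens, one of them the former H5, and the cyclopropyl ring. The energies are electronic, in the gas phase; each reaction energy is taken between the separate, relaxed molecules of the two sides; only the level of the energy changes: the geometries are those of B3LYP-D3(BJ)/def2-SVP. This step's reaction energy is -28.6 kcal/mol at B3LYP-D3(BJ)/def2-SVP and -27.8 kcal/mol at B3LYP-D3(BJ)/def2-TZVP; that is a shift of +0.8 kcal/mol. Among the 127 steps counted for this class, the same change of level shifts the reaction energy by +1.1 kcal/mol in the median, by +0.5 kcal/mol to +1.8 kcal/mol in eight of ten; among those counted, this step lies inside that span. With a further step of this class in hand, add 1.1 kcal/mol to its reaction energy at B3LYP-D3(BJ)/def2-SVP to estimate the one at B3LYP-D3(BJ)/def2-TZVP; the margin is 0.7 kcal/mol, that span's farthest reach from its median; it is the shift's spread that the margin measures: how near either level comes to the true value is another matter. On this step: -28.6 kcal/mol plus 1.1 kcal/mol gives -27.5 kcal/mol; the calculation at B3LYP-D3(BJ)/def2-TZVP has -27.8 kcal/mol, a gap of 0.3 kcal/mol, inside the margin.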